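In `Clc1ccc(C2([S@@H+:1][SiH2-:5])CC2)cc1>>Clc1ccc(C2([S:1][SiH3:5])CC2)cc1`, the bond Si5-H1 has to form and the bond S1-H1 has to break. The step drawn here, read from left to right, is a shift of a hydrogen from sulfur to silicon in the Lewis adduct of a silylene with a single thiol molecule, the second half of the insertion into the S-H bond, computed in the gas phase. The reactant, `[SiH2-:5][SH+:1]C1(c2ccc(Cl)cc2)CC1`, carries a formal positive charge on S1 and a formal negative charge on Si5. S1 has three neighbours there: H1, Si5 and a ring carbon. Si5 bears two hydrogens besides its bond to S1. H1 passes from S1 to the silicon atom directly bonded to it. The ring carbon is one member of a three-membered ring whose other two members are methylene groups. It also bears a phenyl ring with a chlorine in the para position to the point of attachment. The product, `[SiH3:5][S:1]C1(c2ccc(Cl)cc2)CC1`, has no formal charges. S1 has two neighbours in this structure, Si5 and the ring carbon, and Si5 carries three hydrogens, the former H1 among them. Barriers are told in electronic energy, at B3LYP-D3(BJ)/def2-SVP; a barrier is counted from the reactant at its lowest located minimum; every structure stays as optimised in the gas phase; a solvent model changes the energy alone. From the gas phase to a conductor-like polarizable continuum model of acetonitrile this step's barrier goes from 15.2 kcal/mol to 19.3 kcal/mol; the shift with the change of medium is +4.1 kcal/mol. Among the steps counted for the class, 141 in all, the same change of medium shifts the barrier by +3.7 kcal/mol in the median, and by +2.8 kcal/mol to +4.6 kcal/mol in eight of ten; this step belongs to those counted and lies within that span. Where a further step of this class comes in, add 3.7 kcal/mol to its barrier in the gas phase to estimate the one in the conductor-like model of acetonitrile; that estimate has a margin of 0.9 kcal/mol, the farthest that the span runs from its median; the margin is on the shift alone, not on how true the continuum model is. Taking this step as the case, 15.2 kcal/mol plus 3.7 kcal/mol is 18.9 kcal/mol; the barrier computed in the conductor-like model of acetonitrile is 19.3 kcal/mol; the two lie 0.4 kcal/mol apart, inside the margin; had nothing been added, 4.1 kcal/mol would lie between the two.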